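Which bonds change in the step `COc1ccc([C:5]2=[C:4](C#N)[C@@H:8]3O[C@H:3]2[CH:9]=[CH:6]3)cc1>>COc1ccc(-[c:5]2[c:4](C#N)[cH:8]o[cH:3]2)cc1.[CH:6]#[CH:9]`, and what barrier does the calculation give for it? C5 of the reactant `COc1ccc([C:5]2=[C:4](C#N)[C@H:8]3[CH:6]=[CH:9][C@@H:3]2O3)cc1` carries a para-methoxyphenyl group, and C4, its partner in the C4-C5 double bond, carries a cyano group. Next to these two carbons stand the bridgeheads: C8 is bonded to C4, C3 is bonded to C5, and each bridgehead carries one hydrogen and the oxygen bridge. C8 also holds C6 and C3 also holds C9; these two alkene carbons carry one hydrogen each and share the second double bond, C9-C6. The skeleton is a six-membered carbon ring spanned by a one-atom oxygen bridge. The step drawn here, read from left to right, is a retro-Diels-Alder loss of an alkyne from a 7-oxanorbornadiene to a furan. Two bonds break: C8-C6 and C3-C9. These are the two single bonds that tie the alkene unit bearing only hydrogens to the bridgeheads. The cyano group on C4 and the para-methoxyphenyl group on C5 stay on their carbons, and the oxygen stays bonded to C3 and C8. C4-C5 drops to a single bond, C8-C4 rises to a double bond, and C5-C3 rises to a double bond. The new ring is the furan `COc1ccc(-[c:5]2[cH:3]o[cH:8][c:4]2C#N)cc1`: its oxygen stands between C8 and C3, each with its hydrogen, and the cyano and para-methoxyphenyl groups stand on neighbouring ring carbons. C6 and C9 leave as `[CH:6]#[CH:9]`, in which C9-C6 is a triple bond. Gas phase, electronic energies, barriers from the reactant at its lowest located minimum; the geometries come from B3LYP-D3(BJ)/def2-SVP. 40.8 kcal/mol at B3LYP/def2-SVP, 40.4 kcal/mol at B3LYP-D3(BJ)/def2-SVP: this step's barrier moves by -0.4 kcal/mol between the two. Of its class 193 steps are computed alike: for them that move has a median of 0.0 kcal/mol, and eight of ten lie between -0.5 kcal/mol and +0.7 kcal/mol: this step lies inside that span. Between B3LYP/def2-SVP and B3LYP-D3(BJ)/def2-SVP the class's median move is small, 0.0 kcal/mol: on a next step of this class computed alike it is the allowance that counts: 0.7 kcal/mol around the barrier at B3LYP/def2-SVP with the median added, as in eight of ten or more of these steps. On this step itself 40.8 kcal/mol with the median added gives 40.8 kcal/mol, 0.4 kcal/mol from the 40.4 kcal/mol at B3LYP-D3(BJ)/def2-SVP: within that allowance; taken as it is, the barrier at B3LYP/def2-SVP misses that at B3LYP-D3(BJ)/def2-SVP by 0.4 kcal/mol; this step is itself among the 193 steps counted.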